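I start where the forecaster started. It could see the two drawn molecules, the list of bonds that change, the method and the medium. It could see no energy, no length and no charge from the calculation.

Here is the reaction with its labels: `C[C:9](=[CH2:3])[C:1](F)=[CH2:4].CC[CH:6]=[O:8]>>CC[C@H:6]1[CH2:4][C:1](F)=[C:9](C)[CH2:3][O:8]1`. To fix the names, partner A is `[CH2:3]=[C:9](C)[C:1](=[CH2:4])F`, which bears C1, C3, C4 and C9, and partner B is `CC[CH:6]=[O:8]`, which bears C6 and O8. I read the drawing. C4-C6 forms. C3-O8 forms. The product is a ring of six atoms with the oxygen in it. A methyl group sits on C9 and a fluorine on C1. An ethyl group sits on C6.

Now the forecaster's reasoning, step by step. The forecaster reasoned that the methyl group and the fluorine would push electron density toward the two ends of the four-carbon chain. It thought that the carbonyl carbon would be the electrophilic end of the aldehyde and the oxygen the nucleophilic end. The forecaster concluded that the pull between the chain end and the carbonyl carbon should be the strongest new interaction. It therefore expected a short carbon-carbon contact at the saddle point. The carbon-oxygen contact was expected to stay long, since the forecaster thought oxygen would be a poor partner until charge had gathered on it. For the barrier, the forecaster argued that a plain aldehyde with no acid to help should react reluctantly, and that joining two molecules would cost entropy on top. As to position, the forecaster judged that the saddle point should be central.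

I turn to the calculation, geometry before energy. At the saddle point the reacting atoms form a ring of six atoms, in the exo arrangement, and the path runs in one stage. I take the carbon-carbon contact to begin with. The optimised structure has a C4-C6 distance of 2.03 Å at the transition state. On this length, the forecast of 2.05 Å for C4-C6 came out 0.02 Å too long, which counts as a hit. For scale, the finished bond shows a C4-C6 distance of 1.53 Å at the product end of the path.

Next the contact to oxygen. The saddle point shows a C3-O8 distance of 2.06 Å at the transition state. The forecast of 2.45 Å for C3-O8 came out 0.39 Å too long. In the finished ring I find a C3-O8 distance of 1.41 Å at the product end of the path.

How far along is the bonding? I need a convention here: the charges are IAO charges and the bond orders are of Wiberg's kind, in the IAO basis, at B3LYP-D3(BJ)/def2-SVP. For the carbon-carbon contact, C4-C6 has covered 49% of the way to its product bond order at the transition state. For the contact to oxygen, C3-O8 has covered 34% of the way to its product bond order. I also note that on average the two forming bonds stand at 41% of their change in bond order. As to where the saddle point lies, the blind forecast that the transition state would be central holds: the transition state is central.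

Charge moves as well: partner A has given up 0.21 e of charge at the transition state, and partner B has taken up 0.21 e of charge at the transition state.

Now the energies. One convention again: barriers are counted from the separated molecules; unless something else is named they are given in free energy (harmonic, 1 M), in the gas phase, at ωB97M-V/def2-TZVP//B3LYP-D3(BJ)/def2-SVP. What does it cost to bend the two molecules? In the calculation, the 25.8 kcal/mol of electronic energy to distort partner A, the 16.4 kcal/mol of electronic energy to distort partner B and the electronic interaction energy of -19.7 kcal/mol between them add up to the barrier of 22.5 kcal/mol in electronic energy above the separated molecules at B3LYP-D3(BJ)/def2-SVP in the gas phase. Across the whole step I get a reaction energy of -10.6 kcal/mol in free energy (harmonic, 1 M) between the separate, relaxed molecules of the two sides at ωB97M-V/def2-TZVP//B3LYP-D3(BJ)/def2-SVP in the gas phase. The climb itself comes out as a barrier of 39.8 kcal/mol in free energy (harmonic, 1 M) above the separated molecules at ωB97M-V/def2-TZVP//B3LYP-D3(BJ)/def2-SVP in the gas phase. For this height, the blind forecast of 36.0 kcal/mol for the barrier in free energy (harmonic, 1 M) above the separated molecules at ωB97M-V/def2-TZVP//B3LYP-D3(BJ)/def2-SVP in the gas phase came out 3.8 kcal/mol too low.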